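Question: what happens in the step `COC(=O)c1ccc([C:2]#[N+:1][N-:8][C:3](OC)=[CH2:9])cc1>>COC(=O)c1ccc([C:2]2=[N:1][N:8]=[C:3](OC)[CH2:9]2)cc1`, and how high is its barrier?

One bond has to be made, C2-C9, and no bond breaks outright. C2-N1, drawn triple in the reactant, is drawn double in the product. N8-C3 rises to a double bond, and C3-C9 drops to a single bond. The product carries a five-membered ring as drawn. As drawn, from left to right, this step is a 1,5-electrocyclisation of an N-vinyl nitrile imine.

C2 carries a benzene ring with a methyl ester group at its para position, C3 carries a methoxy group, and C9 is a methylene end. The open questions concern the ring closure itself. How long is the new bond at the saddle point, how far has it come there, and do the two joining atoms trade charge on the way?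

The saddle point has a C2-C9 distance of 2.50 Å at the transition state, against a C2-C9 distance of 1.51 Å at the product end of the path. Charges are IAO charges and bond orders are Wiberg bond orders in the IAO basis, at B3LYP-D3(BJ)/def2-SVP. The same structure has a C2-C9 bond order of 0.29 at the transition state. C2-C9 has covered 24% of the way to its product bond order. Along the chain from N8 to C9, the saddle point has an N8-C3 bond order of 1.24 and a C3-C9 bond order of 1.49. Around N1, it has a C2-N1 bond order of 2.01 and an N8-N1 bond order of 1.36.

Now the charges on the joining atoms. The calculation has C2 with a charge of 0.06 e at the reactant end of the path and C2 with a charge of 0.06 e at the transition state. For the methylene end, it has C9 with a charge of -0.44 e at the reactant end of the path and C9 with a charge of -0.43 e at the transition state.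

Where does the transition state lie between reactant and product? The transition state is early. Does an intermediate interrupt the path? The path has a single stage.

For the energies, one convention applies: the setting, unless another is named: free energy (harmonic, 1 atm), ωB97M-V/def2-TZVP//B3LYP-D3(BJ)/def2-SVP, the gas phase, with a barrier measured from the reactant at its lowest located minimum. How high is the climb? The calculation gives a barrier that comes to 13.5 kcal/mol above the reactant at its lowest located minimum, in free energy (harmonic, 1 atm) at ωB97M-V/def2-TZVP//B3LYP-D3(BJ)/def2-SVP in the gas phase. Where does the step end? It closes with a reaction energy of -51.6 kcal/mol between the reactant and the product, each at its lowest located minimum, in free energy (harmonic, 1 atm) at ωB97M-V/def2-TZVP//B3LYP-D3(BJ)/def2-SVP in the gas phase.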